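The question is how high the barrier of the step `CS(=O)(=O)/[CH:4]=[CH:7]/[CH:5]=[CH2:9].O=C1OC(=O)[CH:2]=[CH:8]1>>CS(=O)(=O)[C@H:4]1[CH:7]=[CH:5][CH2:9][C@@H:8]2C(=O)OC(=O)[C@H:2]12` is, and what that figure depends on.

On the left stand two molecules. In the open chain, C4 carries the methylsulfonyl group and is double-bonded to C7; C7 is singly bonded to C5, and C5 is double-bonded to C9, a methylene end. In the other molecule, C2 and C8 are joined by a double bond, and each carries one carbonyl group of a five-membered ring in which an oxygen links the two carbonyl carbons. On the right, C9-C8 and C4-C2 are new bonds, so a six-membered carbon ring closes through C4, C7, C5, C9, C8 and C2, fused to the five-membered ring. C5-C7 rises to a double bond. C9-C5 drops to a single bond, as do C7-C4 and C8-C2. The methylsulfonyl group stays on C4, which is now a saturated ring carbon bonded to C2.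

The step drawn here, read from left to right, is a Diels-Alder reaction.

At the transition state the reacting atoms form a ring of six atoms, and the arrangement is exo.

This is one saddle point, and the open matter is how its height is quoted. What height does it have in the convention used here? What do other levels give on the same geometries? What does a continuum solvent do to the figure?

To fix terms, unless something else is named, an energy here is an electronic energy at ωB97M-V/def2-TZVP on geometries from B3LYP-D3(BJ)/def2-SVP in the gas phase, and a barrier is counted from the separated molecules. The step has a barrier in electronic energy above the separated molecules at ωB97M-V/def2-TZVP//B3LYP-D3(BJ)/def2-SVP in the gas phase that comes to 16.8 kcal/mol.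

What happens when only the method for the energy changes? With the saddle point and the minima on both sides kept as optimised at B3LYP-D3(BJ)/def2-SVP, the barrier in electronic energy above the separated molecules in the gas phase comes to 6.8 kcal/mol at B3LYP-D3(BJ)/def2-SVP, 20.5 kcal/mol at B3LYP/6-31G(d), 13.0 kcal/mol at M06-2X/6-311+G(d,p) and 16.8 kcal/mol at ωB97M-V/def2-TZVP.

Two of these figures can also be read as shifts against the level that supplied the geometries. For one of them, going from B3LYP-D3(BJ)/def2-SVP to B3LYP/6-31G(d)//B3LYP-D3(BJ)/def2-SVP, in electronic energy in the gas phase, raises the barrier, counted from the separated molecules, by 13.7 kcal/mol. For the other, going from B3LYP-D3(BJ)/def2-SVP to M06-2X/6-311+G(d,p)//B3LYP-D3(BJ)/def2-SVP, in electronic energy in the gas phase, raises the barrier, counted from the separated molecules, by 6.2 kcal/mol.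

Last comes the surrounding medium, applied to the figure at the level of the geometries. To begin with, going from the gas phase to a conductor-like polarizable continuum model of acetonitrile at B3LYP-D3(BJ)/def2-SVP, in electronic energy, raises the barrier, counted from the separated molecules, by 2.1 kcal/mol. With the other model of that solvent, going from the gas phase to the SMD (solvation model based on density) continuum model of acetonitrile at B3LYP-D3(BJ)/def2-SVP, in electronic energy, raises the barrier, counted from the separated molecules, by 1.6 kcal/mol. On changing the solvent, going from the gas phase to a conductor-like polarizable continuum model of toluene at B3LYP-D3(BJ)/def2-SVP, in electronic energy, raises the barrier, counted from the separated molecules, by 1.2 kcal/mol. With the other model of that solvent, going from the gas phase to the SMD (solvation model based on density) continuum model of toluene at B3LYP-D3(BJ)/def2-SVP, in electronic energy, raises the barrier, counted from the separated molecules, by 1.7 kcal/mol.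

Where does the step lead, once the product `CS(=O)(=O)[C@H]1C=CC[C@@H]2C(=O)OC(=O)[C@@H]21` stands at the end of the path?

The path shows a -39.3 kcal/mol reaction energy in electronic energy between the minima at the two ends of the path at B3LYP-D3(BJ)/def2-SVP in the gas phase.

The calculation finds a -40.4 kcal/mol reaction energy in electronic energy between the minima at the two ends of the path at ωB97M-V/def2-TZVP//B3LYP-D3(BJ)/def2-SVP in the gas phase.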